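Student: What has to happen in this step, `c1(c(O)c(c(oc1O)=O)C(C)=O)/C(C)=N/c1cc(cc(N(C[CH:6]=[CH2:4])C(CO)=O)[c:7]1)NC(CO)=O>>c12N(C[CH:6][CH2:4][c:7]1c(cc(c2)NC(CO)=O)/N=C(/c1c(oc(c(c1O)C(C)=O)=O)O)C)C(=O)CO`?

Tutor: One bond has to be made, C4-C7, and as drawn no bond has to break. C4-C6, a double bond in the reactant, drops to a single bond. What happens here is a closure of a six-membered ring by an aryl radical onto an allyl group.

Now the neighbours of those atoms. C7 is the ring carbon that carries the unpaired electron in the reactant. One of its ring neighbours bears the imine nitrogen, and the other bears the amide nitrogen that holds the allyl group. C6 is the inner carbon of that allyl group, and C4 is its terminal methylene. In the product C4 is a methylene joined to C7, and C6 carries the unpaired electron.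

Two things are open from the drawing alone. How close do C4 and C7 stand at the saddle point? And how far has C4-C6 stretched there, if at all?

The transition state has a C4-C7 length of 2.35 Å at the saddle point and a C4-C6 distance of 1.34 Å at the saddle. The comparison for the old double bond is a C4-C6 distance of 1.32 Å at the reactant end of the path. The two bonds in the finished ring show C4-C7 measuring 1.51 Å in the path's last minimum and a C4-C6 distance of 1.49 Å at the product end.

How high is the climb to that transition state, and where does the step finish? For the energies, the scale is gas-phase electronic energy, from the minimum on the reactant side. Both energies and geometries are those of OrbMol v2, which is a neural network potential. The step faces a 3.7 kcal/mol barrier. It finishes with a reaction energy that comes to -41.1 kcal/mol from one end of the path to the other. The barrier belongs to one initial conformer. The potential aims to copy ωB97M-V/def2-TZVPD.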